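Look at the left side of this reaction, `COc1ccc(/[C:4](=[N:7]\C)[O:6][C:1](C)=O)cc1>>COc1ccc([C:4]([N:7](C)[C:1](C)=O)=[O:6])cc1`, and read off what sits on the reacting atoms. What does C4 carry? It carries three things: a phenyl ring with a methoxy group in the para position, a double bond to N7, and a single bond to O6. N7 bears a methyl group besides its link to C4. O6 joins C4 to C1, and C1 is the carbonyl carbon of an acetyl group, with its methyl group and its doubly bonded oxygen. So O6 stands between two carbon atoms, while N7 has a bond to just one of them.

Now the right side. What has changed? The acetyl group stands on N7, so N7 carries three carbon atoms: its methyl carbon, C4 and C1. O6 has lost C1 and is now a carbonyl oxygen on C4. The product therefore has two carbonyl groups, both on the same nitrogen, whereas the reactant has one carbonyl group and one carbon-nitrogen double bond.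

You can do the bookkeeping yourself. One bond forms and one breaks, and two further bonds between the same atoms change order. The acetyl group travels within one molecule, and no second molecule appears in the equation. Of its atoms, only C1 changes a partner: the methyl group and the carbonyl oxygen of the acetyl group keep their bonds as drawn. The phenyl ring and the methoxy group are identical on both sides, and neither structure carries a formal charge. How high is the pass between these two structures?

No structure was relaxed in a solvent: each number there rests on single points at the gas-phase geometries and is set against the gas phase; energies are electronic, at B3LYP-D3(BJ)/def2-SVP, the barrier counted from the minimum at the reactant end of the path; 0.5 kcal/mol or less counts as about the same. For the acetyl group on its way from O6 to N7, the calculation gives a barrier of 15.1 kcal/mol in the gas phase. For acetonitrile, the conductor-like model lowers the barrier by 1.1 kcal/mol; SMD lowers it by 1.4 kcal/mol. For toluene, the conductor-like model lowers the barrier by 0.6 kcal/mol; SMD lowers it by 1.3 kcal/mol. Acetonitrile and toluene leave the barrier about where the other does, 0.5 kcal/mol apart, both in the conductor-like model. By charge is meant the IAO charge. The labelled atoms as drawn are the acetyl carbon C1, the oxygen O6 that links it to C4, the carbon C4 that bears the phenyl ring, and the nitrogen N7 with its methyl group; at them N7-C1 forms, O6-C1 breaks, C4-O6 rises to a double bond and C4-N7 drops to a single bond. Signs aside, the labelled atoms bear about as much charge at the transition state as at the reactant end of the path. Take 100 steps computed alike whose labelled atoms bear about as much charge, signs aside, at the transition state: acetonitrile in the conductor-like model lowers the barrier in 46 of them, leaves it about the same in 36 and raises it in 18; this step is among the 46 with the lower barrier; in SMD acetonitrile lowers this step's barrier.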